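`Fc1ccc([C@@H:8]([C:7]#[CH:6])[O:2][CH:3]=[CH2:5])cc1`

Two bonds carry this rearrangement as drawn: C5-C6 forms and O2-C8 breaks. Nothing else may be taken on trust, so the structures come next. The reactant is `Fc1ccc([C@@H:8]([C:7]#[CH:6])[O:2][CH:3]=[CH2:5])cc1`, and the product is `Fc1ccc([CH:8]=[C:7]=[CH:6][CH2:5][CH:3]=[O:2])cc1`.

What do the drawings alone settle? In the reactant, C8 bears the fluorophenyl ring, the alkyne carbon C7 and the ether oxygen O2. On the other side of O2 stands the vinyl group, C3 and then the methylene end C5. C6 is the terminal carbon of the alkyne. Counting round from C5 through C3, O2, C8 and C7 to C6 gives six atoms, and in the calculation the reacting atoms form a ring of six atoms at the transition state. The remaining four bonds of that ring change their order. C3-O2 rises to a double bond, which gives the aldehyde. C8-C7 rises to a double bond. C5-C3 drops to a single bond. C7-C6, a triple bond in the reactant, is drawn double in the product, so C8, C7 and C6 end as an allene.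

What stays open after the drawings? Does O2-C8 or C5-C6 change first along the path, or do they move together? Where on the path does the transition state lie? How high is the barrier?

A sceptic has to know what the words mean ahead of any number. On the scheme: bond orders are Wiberg bond orders in the IAO basis. On the energies: barriers are counted from the minimum at the reactant end of the path; unless something else is named they are given in electronic energy, in the gas phase, at B3LYP-D3(BJ)/def2-SVP.

Now the walk from the reactant end. The thing to look at on the way up is the pair of distances across the ring, from C5 to C6 and from O2 to C8, each with its bond order. 25% into the stretch of the path in which the bonds change, the electronic energy at B3LYP-D3(BJ)/def2-SVP in the gas phase stands at 20.4 kcal/mol above the minimum at the reactant end of the path; C5-C6 is 2.57 Å long (bond order 0.11), O2-C8 is 1.73 Å long (0.63).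

Where is the top? In the calculation the transition state lies at 39% of the stretch of the path in which the bonds change. How high is it? The path's own summit corresponds to a 22.8 kcal/mol barrier in electronic energy above the minimum at the reactant end of the path at B3LYP-D3(BJ)/def2-SVP in the gas phase. A second method on the same geometry is a fair check to ask for, and it returns a 29.5 kcal/mol barrier in electronic energy above the minimum at the reactant end of the path at ωB97M-V/def2-TZVP//B3LYP-D3(BJ)/def2-SVP in the gas phase.

Beyond the summit the same two contacts are the ones to watch, now on the product side, along with the energy relative to the starting minimum. 74% into the stretch of the path in which the bonds change, the electronic energy at B3LYP-D3(BJ)/def2-SVP in the gas phase stands at 7.3 kcal/mol above the minimum at the reactant end of the path; C5-C6 is 1.95 Å long (bond order 0.70), O2-C8 is 2.22 Å long (0.11).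

That leaves the question of sequence, which needs a measure taken over the whole path and applied alike to both bonds. By that measure, along the path O2-C8 changes before C5-C6.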